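`[CH2:6]=[S+:4][O-:9].CN(C)C(=O)[C:1]#[CH:5]`

The ring of reacting atoms has five members: C6, S4, O9, C5 and C1. Here is the step as drawn: `[CH2:6]=[S+:4][O-:9].CN(C)C(=O)[C:1]#[CH:5]>>CN(C)C(=O)[C:1]1=[CH:5][O:9][S:4][CH2:6]1`. The step drawn here, read from left to right, is a 1,3-dipolar cycloaddition of a sulfine (a thiocarbonyl oxide) to an alkyne.

I read the structures now. On the left, S4 carries the positive formal charge and O9 the negative one. C6 is a methylene end. The alkyne has its terminal hydrogen on C5 and the dimethylamide group on C1. Two bonds form: C6-C1 and O9-C5. C6-S4 drops to a single bond. C1-C5 is a triple bond on the left and a double bond in the ring on the right.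

Now my questions. How high is the saddle point? Which kind of energy do I mean when I say barrier? What happens when I change the method and keep the geometries? What does a solvent continuum do?

I fix my convention here: barriers are counted from the separated molecules; unless something else is named they are given in electronic energy, in the gas phase, at ωB97M-V/def2-TZVP//B3LYP-D3(BJ)/def2-SVP. My starting number is clear: the step has a barrier in electronic energy above the separated molecules at ωB97M-V/def2-TZVP//B3LYP-D3(BJ)/def2-SVP in the gas phase that comes to 18.5 kcal/mol.

I go through the kinds of energy one at a time. The next kind gives the step a barrier in electronic energy with zero-point energy above the separated molecules at ωB97M-V/def2-TZVP//B3LYP-D3(BJ)/def2-SVP in the gas phase that comes to 19.8 kcal/mol. One kind further on, the step has a barrier in enthalpy above the separated molecules at ωB97M-V/def2-TZVP//B3LYP-D3(BJ)/def2-SVP in the gas phase that comes to 19.2 kcal/mol.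

The free energy of activation is the difference in Gibbs free energy between the saddle point and the separated reactants, at a given temperature and standard state.

I begin that kind with plain harmonic modes, and the step has a barrier in free energy (harmonic, 1 atm) above the separated molecules at ωB97M-V/def2-TZVP//B3LYP-D3(BJ)/def2-SVP in the gas phase that comes to 31.7 kcal/mol. I change the treatment of the low modes and get a barrier in free energy (low modes after Grimme, 1 atm) above the separated molecules at ωB97M-V/def2-TZVP//B3LYP-D3(BJ)/def2-SVP in the gas phase that comes to 32.4 kcal/mol. I return to harmonic modes, change the standard state, and get a barrier in free energy (harmonic, 1 M) above the separated molecules at ωB97M-V/def2-TZVP//B3LYP-D3(BJ)/def2-SVP in the gas phase that comes to 29.8 kcal/mol. With both changes made, the step has a barrier in free energy (low modes after Grimme, 1 M) above the separated molecules at ωB97M-V/def2-TZVP//B3LYP-D3(BJ)/def2-SVP in the gas phase that comes to 30.5 kcal/mol.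

Now I leave the geometries alone and change the method. With the saddle point and the minima on both sides kept as optimised at B3LYP-D3(BJ)/def2-SVP, the barrier in electronic energy above the separated molecules in the gas phase comes to 8.6 kcal/mol at B3LYP-D3(BJ)/def2-SVP, 11.6 kcal/mol at M06-2X/6-31G(d), 13.3 kcal/mol at ωB97X-D/def2-SVP and 18.5 kcal/mol at ωB97M-V/def2-TZVP. I take each shift in turn. Set against B3LYP-D3(BJ)/def2-SVP, M06-2X/6-31G(d)//B3LYP-D3(BJ)/def2-SVP raises the barrier, counted from the separated molecules, by 3.0 kcal/mol, both in electronic energy in the gas phase. Set against B3LYP-D3(BJ)/def2-SVP, ωB97X-D/def2-SVP//B3LYP-D3(BJ)/def2-SVP raises the barrier, counted from the separated molecules, by 4.7 kcal/mol, both in electronic energy in the gas phase.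

One of my questions is still open. Going from the gas phase to a conductor-like polarizable continuum model of acetonitrile at B3LYP-D3(BJ)/def2-SVP, in electronic energy, raises the barrier, counted from the separated molecules, by 3.6 kcal/mol. Going from the gas phase to the SMD (solvation model based on density) continuum model of acetonitrile at B3LYP-D3(BJ)/def2-SVP, in electronic energy, raises the barrier, counted from the separated molecules, by 2.4 kcal/mol. I take the other pair. Going from the gas phase to a conductor-like polarizable continuum model of toluene at B3LYP-D3(BJ)/def2-SVP, in electronic energy, raises the barrier, counted from the separated molecules, by 1.9 kcal/mol. Going from the gas phase to the SMD (solvation model based on density) continuum model of toluene at B3LYP-D3(BJ)/def2-SVP, in electronic energy, moves the barrier, counted from the separated molecules, by 1.0 kcal/mol, which counts as about the same.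

Where does the step lead? It ends in the ring of the right-hand structure. The step shows a reaction energy in electronic energy between the minima at the two ends of the path at B3LYP-D3(BJ)/def2-SVP in the gas phase that comes to -58.2 kcal/mol. It carries a reaction energy in electronic energy between the minima at the two ends of the path at ωB97M-V/def2-TZVP//B3LYP-D3(BJ)/def2-SVP in the gas phase that comes to -47.8 kcal/mol.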